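At the board we have what the forecaster had: the drawn structures, the bonds that change, the level, the medium and the question. We also keep in mind what it lacked, which is every number of the calculation. Here is the step as drawn: `S1[C@H](c2c[cH:5][cH:7][cH:6][c:10]2[O:1][CH2:3][CH:9]=[CH2:4])SC[C@@H](C(C)(C)C)C1>>[CH2:4]([CH:9]=[CH2:3])[C@H:6]1[CH:7]=[CH:5]C=C([C@H]2SC[C@@H](CS2)C(C)(C)C)[C:10]1=[O:1]`. The drawing shows the Claisen rearrangement of an allyl aryl ether.

Let us read the labels slowly. In the reactant O1 bridges the ring carbon C10 and the chain carbon C3, and the chain runs on through C9 to the methylene end C4. C10 has two ring neighbours: C6, which carries a hydrogen, and a carbon that bears a six-membered ring with two sulfur atoms. That ring in turn carries a tert-butyl group. In the product C4 and C6 are bonded, while C3 and O1 are not. There C10 and O1 form a carbonyl group, C9 and C3 share a double bond, and C4-C9 has dropped to a single bond.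

Now for the forecaster's reasoning. The forecaster reasoned that the benzene ring would give up its aromatic character in the product. The forecaster argued that this cost should put the barrier above that of an aliphatic allyl vinyl ether. The forecaster judged that the sulfur-bearing ring would leave C6 unblocked. It expected that ring to push the allyloxy group toward the free ortho side and to help a little. It thought the sulfur atoms would have only a weak electronic effect on the ring. The forecaster concluded that the barrier should sit slightly under that of the unsubstituted ether. The forecaster pictured both partial bonds at the saddle point as long. The forecaster expected C3-O1 to be strongly stretched. It reasoned that C4-C6 should stay the longer of the two, because attack on an aromatic carbon should be reluctant.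

We turn to the calculation. The neural network potential OrbMol v2 provided both geometries and energies. Values are gas-phase electronic energy, counted from the starting minimum, except where stated.

How high is the climb to the saddle point? We write a barrier of 36.2 kcal/mol on the board for this step. The blind guess of 36.0 kcal/mol for the barrier was 0.2 kcal/mol too low. Beside it goes a reaction energy of 6.9 kcal/mol, from one end of the path to the other. The barrier is that of a single starting conformer.

Next we ask how far the bonds have changed at the transition state. Wiberg bond orders were computed with GFN2-xTB. For the two drawn bonds we find a C4-C6 bond order of 0.34 at the transition state and a C3-O1 bond order of 0.34. Among the ring carbons the same structure has a C10-C6 bond order of 1.20, a C6-C7 bond order of 1.27 and a C7-C5 bond order of 1.58. The carbon-oxygen bond of the ring shows an O1-C10 bond order of 1.41. In the chain we read a C9-C3 bond order of 1.46 and a C4-C9 bond order of 1.47.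

Then come the distances. For the bond that breaks, the reactant has C3-O1 of length 1.42 Å at the path's start, and the saddle point has C3-O1 at 2.05 Å in the transition state. The forecast of 2.22 Å for C3-O1 was 0.17 Å too long. For the bond that forms, the product has C4-C6 at 1.56 Å at the path's product end, and the saddle point has C4-C6 measuring 2.17 Å at the saddle point. The forecast of 2.35 Å for C4-C6 came out 0.18 Å too long. The potential approximates ωB97M-V with def2-TZVPD. The energy of the saddle point was lowered by three tenths of a kcal/mol, a correction fitted to DFT on related steps.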